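Two bonds have to break in the step `O=C[C@@H]1[C@@H](C(F)(F)F)[C@@H:2]2[CH:7]=[CH:6][C@H:3]1[C:8](=O)[O:9]2>>O=[C:8]=[O:9].O=C[C@@H]1[C@@H](C(F)(F)F)[CH:2]=[CH:7][CH:6]=[CH:3]1`: C3-C8 and C2-O9. No bond forms between atoms that were apart. In the reactant, C2 and C3 are bridgeheads joined by three bridges of two atoms each. One bridge is the alkene pair C7 and C6, and a second is the lactone pair C8 and O9, with C8 bearing the carbonyl oxygen. The third is a saturated pair of carbons, the one next to C2 carrying the trifluoromethyl group and the one next to C3 carrying the formyl group. Each pair of bridges closes a six-membered ring. With C3-C8 and C2-O9 broken, O9-C8 rises to a double bond. In the ring that remains, C6-C7 drops to a single bond, while C3-C6 and C7-C2 each rise to a double bond. The lactone bridge leaves as `O=C=O`, and the carbocycle remains as the diene `O=C[C@H]1C=CC=C[C@@H]1C(F)(F)F`. The step drawn here, read from left to right, is a retro-Diels-Alder loss of carbon dioxide from the bicyclic adduct of a 2-pyrone and an alkene.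

The saddle point of the step and the minima on both sides were optimised at B3LYP-D3(BJ)/def2-SVP, and every other level here is a single point on those geometries. How high is the barrier at the level of the optimisation, what is the reaction energy, and how far do these numbers differ at the other levels? What follows is electronic energy at B3LYP-D3(BJ)/def2-SVP in the gas phase, with each barrier counted from the reactant at its lowest located minimum, wherever nothing else is named. The step faces a barrier of 32.8 kcal/mol in electronic energy above the reactant at its lowest located minimum at B3LYP-D3(BJ)/def2-SVP in the gas phase. Across the whole step, the calculation finds a reaction energy that comes to -4.7 kcal/mol in electronic energy between the separate, relaxed molecules of the two sides at B3LYP-D3(BJ)/def2-SVP in the gas phase.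

Three single points remain, taken in the order of their names, and the first two share one basis set. The first of them yields a barrier of 32.3 kcal/mol in electronic energy above the reactant at its lowest located minimum at B3LYP/6-31G(d)//B3LYP-D3(BJ)/def2-SVP in the gas phase. Across the step it yields a reaction energy that comes to -9.0 kcal/mol in electronic energy between the separate, relaxed molecules of the two sides at B3LYP/6-31G(d)//B3LYP-D3(BJ)/def2-SVP in the gas phase. In electronic energy in the gas phase, the change from B3LYP-D3(BJ)/def2-SVP to B3LYP/6-31G(d)//B3LYP-D3(BJ)/def2-SVP moves the barrier, counted from the reactant at its lowest located minimum, by 0.5 kcal/mol: the two values count as about the same. The second single point brings a barrier of 32.1 kcal/mol in electronic energy above the reactant at its lowest located minimum at B3LYP-D3(BJ)/6-31G(d)//B3LYP-D3(BJ)/def2-SVP in the gas phase. For the two sides of the step it brings a reaction energy that comes to -3.0 kcal/mol in electronic energy between the separate, relaxed molecules of the two sides at B3LYP-D3(BJ)/6-31G(d)//B3LYP-D3(BJ)/def2-SVP in the gas phase. In electronic energy in the gas phase, the change from B3LYP-D3(BJ)/def2-SVP to B3LYP-D3(BJ)/6-31G(d)//B3LYP-D3(BJ)/def2-SVP moves the barrier, counted from the reactant at its lowest located minimum, by 0.7 kcal/mol: the two values count as about the same. Last comes a single point with a new functional and a new basis set. It arrives at a barrier of 40.1 kcal/mol in electronic energy above the reactant at its lowest located minimum at ωB97M-V/def2-TZVP//B3LYP-D3(BJ)/def2-SVP in the gas phase. The whole step there comes out with a reaction energy that comes to -3.8 kcal/mol in electronic energy between the separate, relaxed molecules of the two sides at ωB97M-V/def2-TZVP//B3LYP-D3(BJ)/def2-SVP in the gas phase. In electronic energy in the gas phase, the change from B3LYP-D3(BJ)/def2-SVP to ωB97M-V/def2-TZVP//B3LYP-D3(BJ)/def2-SVP raises the barrier, counted from the reactant at its lowest located minimum, by 7.3 kcal/mol.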